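The bonds to be made and broken can be read off the reaction as drawn: `C[C:5]1=[CH:2]C[CH:6]=[CH:9]1.N#C[C:4]#[CH:8]>>C[C:5]1=[CH:9][C@H:6]2C[C@@H:2]1[CH:8]=[C:4]2C#N`. The step drawn here, read from left to right, is a Diels-Alder reaction with an alkyne as the dienophile. Two bonds have to be made, C2-C8 and C6-C4, and none is broken outright; the rest of the change is a reshuffling of single, double and triple bonds among atoms already joined. The diene is `C[C:5]1=[CH:2]C[CH:6]=[CH:9]1`, a five-membered carbon ring with a methyl group on C5. Its four diene carbons run C2, C5, C9, C6, with double bonds at C2-C5 and C9-C6 and a single bond at C5-C9. The fifth ring atom, an unlabelled methylene carbon, links the two ends, C2 and C6, and each of those ends carries one hydrogen. C9 also carries one hydrogen, so the methyl group on C5 is the one substituent on the diene carbons. The alkyne is `[CH:8]#[C:4]C#N`: C8 carries a hydrogen and C4 carries a cyano group. As drawn, C2 pairs with the hydrogen-bearing C8, and C6 pairs with C4, the carbon with the cyano group. C2-C5 drops to a single bond, C9-C6 drops to a single bond, and C5-C9 rises to a double bond. C8-C4, a triple bond in the alkyne, is a double bond in the product. At the saddle point the reacting atoms form a ring of six atoms: C2, C5, C9, C6, C4, C8. The product `C[C:5]1=[CH:9][C@H:6]2C[C@@H:2]1[CH:8]=[C:4]2C#N` is bicyclic: the methylene carbon now bridges C2 and C6, each of which bears one hydrogen and three carbons. Gas phase, electronic energies, barriers from the separated molecules; the geometries come from B3LYP-D3(BJ)/def2-SVP. This step's barrier is 15.5 kcal/mol at M06-2X/def2-TZVP and 15.7 kcal/mol at ωB97M-V/def2-TZVP: it moves by +0.2 kcal/mol. Its class, 78 steps computed alike, has a median of +0.1 kcal/mol for that change, with eight of ten from -0.5 kcal/mol to +0.7 kcal/mol: this step lies inside that span. Between M06-2X/def2-TZVP and ωB97M-V/def2-TZVP the class's median move is small, +0.1 kcal/mol: on a next step of this class computed alike it is the allowance that counts: 0.6 kcal/mol around the barrier at M06-2X/def2-TZVP with the median added, as in eight of ten or more of these steps. This step's own sum, 15.6 kcal/mol, misses its barrier at ωB97M-V/def2-TZVP by 0.1 kcal/mol: within the allowance.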